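Which bonds have to be made and broken, atom by atom, in `[N-:2]=[N+:6]=[O:1].C1COC(C[C:3]#[CH:5])O1>>C1COC(C[c:3]2[n:2][n:6][o:1][cH:5]2)O1`?

The step drawn here, read from left to right, is a 1,3-dipolar cycloaddition of nitrous oxide to an alkyne.

Two bonds have to be made: O1-C5 and N2-C3. The step breaks no bond outright, and every atom of both reactants stands in the product. O1-N6, a double bond on the left, drops to a single bond. C5-C3, the triple bond of the alkyne, drops to a double bond.

Now take the molecules in turn. On the left stands nitrous oxide, `[N-:2]=[N+:6]=[O:1]`, a chain of three atoms with O1 and N2 as its two ends; the formal negative charge lies on N2 and the formal positive charge on N6. Beside it stands `[CH:5]#[C:3]CC1OCCO1`, a terminal alkyne. Its end carbon C5 carries a hydrogen. C3 carries a methylene group, and that methylene links the alkyne to a saturated ring of five atoms, a cyclic acetal, at the carbon between the ring's two oxygens. On the right stands a single molecule, `[cH:5]1[o:1][n:6][n:2][c:3]1CC1OCCO1`, an oxadiazole, whose new ring of five atoms holds O1, N6, N2, C3 and C5. It has no formal charges.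

The two reaction energies told here are taken between the separate, relaxed molecules of the two sides, as the product side's energy less the reactant side's; throughout this class two molecules become one; everything here is at B3LYP-D3(BJ)/def2-SVP in the gas phase, the geometries and harmonic frequencies too. For this step the calculation gives a reaction energy of -46.0 kcal/mol in electronic energy and of -42.3 kcal/mol with zero-point energy: its correction is +3.7 kcal/mol. Zero-point energy is what vibrations hold even at absolute zero, and the correction is its change from the reactant side to the product side; one molecule made from two has more vibrations than the two had together. Over all 30,156 computed steps in which two molecules become one, whatever their class, none larger than 28 non-hydrogen atoms, the correction has a median of +4.5 kcal/mol, and four in five lie between +3.4 kcal/mol and +5.6 kcal/mol; so the rule by the count of molecules reads, for a step of no known class: its electronic reaction energy plus 4.5 kcal/mol, with 1.1 kcal/mol as the margin. That margin comes from the classes counted, most of them cycloadditions, and holds less often outside them. For the 119 steps counted in this class alone the correction has a median of +3.6 kcal/mol and spans +3.3 kcal/mol to +3.8 kcal/mol in four cases of five; this step's own correction lies inside that range. On a further step of the class the estimate of the reaction energy with zero-point energy is its electronic reaction energy plus 3.6 kcal/mol, with a margin of 0.3 kcal/mol (how far that range reaches from its median: at least four in five of the counted steps stay within that margin); such a margin covers the correction alone and says nothing of how accurate either reaction energy is. On this step the rule by the count of molecules gives -41.5 kcal/mol against -42.3 kcal/mol computed: 0.8 kcal/mol apart, inside the count's margin of 1.1 kcal/mol. Worked with the class's median, -46.0 kcal/mol plus 3.6 kcal/mol comes to -42.4 kcal/mol, which lies 0.1 kcal/mol from the computed -42.3 kcal/mol, inside the class's margin of 0.3 kcal/mol; the nearer estimate is the class's.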